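`O=[C:7]=[CH:2]Cl.COCC[CH:6]=[O:5]>>COCC[C@@H:6]1[C@@H:2](Cl)[C:7](=O)[O:5]1`

`O=[C:7]=[CH:2]Cl.COC(=O)OC[CH:6]=[O:5]>>COC(=O)OC[C@H:6]1[C@H:2](Cl)[C:7](=O)[O:5]1`

Read from left to right, both reactions drawn here are of one class: each is a [2+2] cycloaddition of a ketene with a carbonyl compound to a beta-lactone.

Same in both: one partner is chloroketene, with C7 as its central carbon, double-bonded to the ketene oxygen, and C2 as its end carbon, holding one hydrogen and the chlorine. Also the same: the other partner is an aldehyde, with C6 as the carbonyl carbon and O5 as the carbonyl oxygen. Two bonds form in each reaction: C2-C6 and C7-O5. No bond is drawn as breaking. C2-C7 drops to a single bond, and C6-O5 drops to a single bond. In the methoxymethyl member, C6 carries a methylene, and that methylene holds the methoxymethyl group. In the methoxycarbonyloxy member, C6 carries a methylene too, and it holds the methoxycarbonyloxy group, attached through an oxygen. That group is the one change. It stands on no reacting atom: it is attached one carbon away from C6, on the methylene next to that atom. Each product is a beta-lactone, a four-membered ring of three carbons and one oxygen. C2 keeps the chlorine, C7 is the lactone carbonyl carbon, and C6 holds the side chain with the changed group.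

The barriers are told in electronic energy, in the gas phase; the zero of both barriers is the separated molecules; which barrier is the lower is said only for gaps over 1.0 kcal/mol; one set of geometries, from B3LYP-D3(BJ)/def2-SVP, serves both levels.

At B3LYP-D3(BJ)/def2-SVP the barrier is 9.2 kcal/mol for the methoxymethyl member and 11.8 kcal/mol for the methoxycarbonyloxy member; between the two lies a gap of 2.6 kcal/mol, the methoxymethyl member being the lower.

The methoxymethyl member's barrier stands at 12.8 kcal/mol and the methoxycarbonyloxy member's at 14.8 kcal/mol at B3LYP-D3(BJ)/def2-TZVP; the gap is 2.0 kcal/mol, and the lower barrier is the methoxymethyl member's.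

Set against B3LYP-D3(BJ)/def2-SVP, B3LYP-D3(BJ)/def2-TZVP moves the methoxymethyl member's barrier by +3.6 kcal/mol and the methoxycarbonyloxy member's by +3.0 kcal/mol; the gap, the methoxycarbonyloxy member's barrier less the methoxymethyl member's, goes from +2.6 kcal/mol to +2.0 kcal/mol: a move of 0.6 kcal/mol.

With 461 pairs of 357 reactions of this class counted, 2.8 kcal/mol is the median size of a barrier's move and 0.4 kcal/mol that of a gap's; eight of ten gaps move by 0.8 kcal/mol or less; among the 338 pairs with a called gap at B3LYP-D3(BJ)/def2-SVP the order is the same at B3LYP-D3(BJ)/def2-TZVP for 323, the other way round for none and too close to call for 15; this pair is one of those counted.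

With a further pair of the class in view, the gap at B3LYP-D3(BJ)/def2-SVP carries over to B3LYP-D3(BJ)/def2-TZVP as it is, within 0.8 kcal/mol in eight cases of ten; a barrier by itself moves by 2.8 kcal/mol in the median, at least twice as far as a gap (0.4 kcal/mol); none of these numbers says how accurate either level is.

This pair's own move of the gap, 0.6 kcal/mol, lies within the 0.8 kcal/mol of eight in ten; the order of the two holds, with the methoxymethyl member the lower at B3LYP-D3(BJ)/def2-SVP as at B3LYP-D3(BJ)/def2-TZVP.

How often such an estimate holds was counted on some computed cases of the class; for further cases it may hold less often.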